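In `O=[C:9]=[CH2:1].C[CH:4](C)[CH:6](O)[OH:2]>>O[CH:6]=[O:2].C[CH:4](C)[C:9](=O)[CH3:1]`, the bonds to be made are H2-C1 and C4-C9, and the bonds to be broken are O2-H2 and C6-C4. The steps of its class are taken from two public data sets and computed anew: those in which the same pattern of bonds between the same elements forms, breaks and changes in order. Two neutral molecules stand on the left. Ketene, `[CH2:1]=[C:9]=O`, is a chain of two carbons: C1 is a methylene end bearing two hydrogens, and C9 bears no hydrogen, being doubly bonded to C1 and to its own oxygen atom. The partner, `C[CH:4](C)[CH:6](O)[OH:2]`, is a geminal diol. Its carbon C6 bears one hydrogen, two hydroxyl groups and C4. One of these hydroxyl groups is the reacting one, with O2 as its oxygen and H2 as its hydrogen; the other stays on C6 as drawn and takes no part in the bond changes. C4 bears one hydrogen and two methyl groups, and these also stay in place. H2 leaves O2 and ends on C1. C4 leaves C6, taking its two methyl groups with it, and ends on C9. C1-C9 drops to a single bond, and C6-O2 rises to a double bond. The double bond from C9 to its oxygen atom stands on both sides of the equation. At the saddle point, O2, H2, C1, C9, C4 and C6 form a ring of six atoms. The products are formic acid, `[O:2]=[CH:6]O`, in which C6 now bears a double bond to O2, and methyl isopropyl ketone, `[CH3:1][C:9](=O)[CH:4](C)C`, in which C1 is a methyl group holding the former H2 and the carbonyl carbon C9 now bears C4.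

Barriers from the separated molecules, in electronic energy, in the gas phase, on geometries optimised at B3LYP-D3(BJ)/def2-SVP. This step's barrier is 65.5 kcal/mol at M06-2X/def2-TZVP and 66.0 kcal/mol at ωB97M-V/def2-TZVP: it moves by +0.5 kcal/mol. Among the 68 steps of its class computed alike the median move is -0.3 kcal/mol; between -1.1 kcal/mol and +1.4 kcal/mol lie eight of ten: this step lies inside that span. The class's median move, -0.3 kcal/mol, is small: what counts on a next step of this class computed alike is the allowance: the barrier at M06-2X/def2-TZVP with the median added came within 1.7 kcal/mol of the barrier at ωB97M-V/def2-TZVP in eight of ten or more of these steps. For this step the sum is 65.2 kcal/mol and the barrier at ωB97M-V/def2-TZVP 66.0 kcal/mol: 0.8 kcal/mol apart, within the allowance; without the median added the miss is 0.5 kcal/mol; this step is one of the 68 steps counted.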